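The forecaster could see the drawn structures, the bonds marked as changing and what was being asked; it could see no number from the calculation. Here is the step as it was handed over: `FC(c1ccc(cc1)-c1[c:2](c(=O)/c1=N\CCC(C)(C)C)[O-:7])(F)F.[CH3:3][Br:5]>>C(C/N=c1\c(=O)[c:2](c1-c1ccc(C(F)(F)F)cc1)[O:7][CH3:3])C(C)(C)C.[Br-:5]`. The change drawn is a displacement of halide from an alkyl halide by an enolate-type oxyanion.

The drawing is easy to read. The substrate is built on a four-membered ring of carbons. Around that ring sit an imine nitrogen with its alkyl chain, an aryl ring bearing a trifluoromethyl group, a carbonyl, and C2, which carries the negatively charged O7. The bromomethane brings C3 and Br5. O7-C3 forms and C3-Br5 breaks. In the product O7 carries the methyl group, and Br5 is bromide.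

The forecaster judged the substrate a poor nucleophile. It reasoned that the charge would be spread through the ring and not held on O7. It thought the aryl ring would pull a bit more density away. The forecaster assumed that the anion would be about as weakly basic as bromide. It concluded that the reaction should have scant driving force. The forecaster argued that the charge would have to be gathered onto O7 and then handed on to bromide. It concluded that the barrier should therefore stay close to its intrinsic value. It judged that a weak nucleophile would need considerable bond breaking at the transition state. The forecaster guessed a barrier, and it guessed a length for each of O7-C3 and C3-Br5 at the transition state.

Now for the calculation. Structures and energies were taken from the neural network potential OrbMol v2. Numbers mean gas-phase free energy (1 atm, 298 K, Grimme's treatment of low modes), counted from the two partners' complex, unless noted. The first thing a chemist asks is how hard the step is. This displacement has a barrier that comes to 22.8 kcal/mol. The blind guess of 20.0 kcal/mol for the barrier turned out 2.8 kcal/mol too low. The path began from a single initial conformer.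

Next comes the geometry, beginning with the state of the reacting bonds. Charges and Wiberg bond orders are those of GFN2-xTB. The saddle point carries O7-C3 with a bond order of 0.44 in the transition state and C3-Br5 with a bond order of 0.44. Next to these comes C2-O7 with a bond order of 1.44.

Now the lengths, beginning with the new bond. The product has O7-C3 at 1.47 Å at the product end of the path. The optimised saddle point has O7-C3 measuring 1.87 Å in the transition state. The forecast of 1.99 Å for O7-C3 turned out 0.12 Å too long. On the bromine side, the reactant has C3-Br5 measuring 1.96 Å in the path's first minimum. The saddle point shows C3-Br5 measuring 2.56 Å at the saddle. The guess of 2.39 Å for C3-Br5 turned out 0.17 Å too short. The potential approximates ωB97M-V with def2-TZVPD.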